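Reading the drawing first: in `CO[C:2](=[CH2:1])/[CH:8]=[CH:7]/C` a methoxy group sits on C2 and a methyl group on C7, and in `NC(=O)[CH:4]=[CH2:6]` a carbamoyl group sits on C4. The two partners go to `CO[C:2]1=[CH:8][C@H:7](C)[CH2:6][C@@H:4](C(N)=O)[CH2:1]1`.

As drawn, from left to right, this step is a Diels-Alder reaction.

Two bonds form, C1-C4 and C7-C6, and a six-membered ring closes in the product. In the drawing, C2-C8 rises to a double bond. C1-C2, C8-C7 and C4-C6 each drop to a single bond. The transition state here is the exo one, with the amide carbonyl group s-cis to the C4-C6 double bond, and its reacting atoms form a ring of six.

How high should the climb be? The forecaster reasoned that the methoxy group on C2 would push electron density onto C1. It expected the amide carbonyl to make C6 the electron-poor end, and mistakenly concluded that the polarity should carry no penalty: the electron-rich C1 bonds to C4, not to C6, so the drawn orientation is the mismatched one. The methyl group on C7 should add somewhat to the barrier. The forecaster inferred its barrier from the pairing of a donor-substituted diene with a moderately activated dienophile. The forecaster reasoned that trading two pi bonds for two sigma bonds should be strongly exothermic. It expected the methoxy group to stay conjugated with the remaining alkene.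

Now for one saddle point and its several numbers. For everything below, here the level is ωB97M-V/def2-TZVP//B3LYP-D3(BJ)/def2-SVP in the gas phase, energies are told in electronic energy and a barrier is measured from the separated molecules, save where something else is named. The calculation gives a barrier of 20.3 kcal/mol at ωB97M-V/def2-TZVP//B3LYP-D3(BJ)/def2-SVP in the gas phase, in electronic energy, above the separated molecules. On the height of the climb: the blind forecast of 18.0 kcal/mol for the barrier in electronic energy above the separated molecules at ωB97M-V/def2-TZVP//B3LYP-D3(BJ)/def2-SVP in the gas phase proved 2.3 kcal/mol too low.

Next, the kind of energy. With zero-point energy included, the saddle point comes to a barrier of 22.1 kcal/mol at ωB97M-V/def2-TZVP//B3LYP-D3(BJ)/def2-SVP in the gas phase, in electronic energy with zero-point energy, above the separated molecules. Enthalpy brings a barrier of 21.2 kcal/mol at ωB97M-V/def2-TZVP//B3LYP-D3(BJ)/def2-SVP in the gas phase, in enthalpy, above the separated molecules.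

The free energy of activation is the free energy of the saddle point minus that of the separated molecules, the quantity that enters a rate constant.

The harmonic treatment yields a barrier of 35.3 kcal/mol at ωB97M-V/def2-TZVP//B3LYP-D3(BJ)/def2-SVP in the gas phase, in free energy (harmonic, 1 atm), above the separated molecules. Handling the low modes after Grimme yields a barrier of 35.9 kcal/mol at ωB97M-V/def2-TZVP//B3LYP-D3(BJ)/def2-SVP in the gas phase, in free energy (low modes after Grimme, 1 atm), above the separated molecules. The standard state comes next, and the harmonic figure becomes a barrier of 33.4 kcal/mol at ωB97M-V/def2-TZVP//B3LYP-D3(BJ)/def2-SVP in the gas phase, in free energy (harmonic, 1 M), above the separated molecules. The Grimme treatment in that standard state ends at a barrier of 34.1 kcal/mol at ωB97M-V/def2-TZVP//B3LYP-D3(BJ)/def2-SVP in the gas phase, in free energy (low modes after Grimme, 1 M), above the separated molecules.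

Then the level of theory, on unchanged geometries: keeping the structures of the saddle point and of the minima on both sides as B3LYP-D3(BJ)/def2-SVP gave them, the barrier in electronic energy above the separated molecules in the gas phase is 13.8 kcal/mol at B3LYP-D3(BJ)/def2-SVP, 23.0 kcal/mol at B3LYP/6-31G(d), 19.4 kcal/mol at M06-2X/def2-TZVP, 21.0 kcal/mol at ωB97X-D/def2-TZVP and 20.3 kcal/mol at ωB97M-V/def2-TZVP. Measured against the geometry's own level, in electronic energy in the gas phase, the change from B3LYP-D3(BJ)/def2-SVP to B3LYP/6-31G(d)//B3LYP-D3(BJ)/def2-SVP raises the barrier, counted from the separated molecules, by 9.2 kcal/mol. Likewise, in electronic energy in the gas phase, the change from B3LYP-D3(BJ)/def2-SVP to M06-2X/def2-TZVP//B3LYP-D3(BJ)/def2-SVP raises the barrier, counted from the separated molecules, by 5.6 kcal/mol. And in electronic energy in the gas phase, the change from B3LYP-D3(BJ)/def2-SVP to ωB97X-D/def2-TZVP//B3LYP-D3(BJ)/def2-SVP raises the barrier, counted from the separated molecules, by 7.2 kcal/mol.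

Solvent goes last. For acetonitrile, at B3LYP-D3(BJ)/def2-SVP, in electronic energy, a conductor-like polarizable continuum model of acetonitrile in place of the gas phase raises the barrier, counted from the separated molecules, by 1.6 kcal/mol. The second acetonitrile model agrees in form: at B3LYP-D3(BJ)/def2-SVP, in electronic energy, the SMD (solvation model based on density) continuum model of acetonitrile in place of the gas phase raises the barrier, counted from the separated molecules, by 1.5 kcal/mol. For toluene, at B3LYP-D3(BJ)/def2-SVP, in electronic energy, a conductor-like polarizable continuum model of toluene in place of the gas phase moves the barrier, counted from the separated molecules, by 0.9 kcal/mol: the two values count as about the same. The second toluene model gives this: at B3LYP-D3(BJ)/def2-SVP, in electronic energy, the SMD (solvation model based on density) continuum model of toluene in place of the gas phase moves the barrier, counted from the separated molecules, by 1.0 kcal/mol: the two values count as about the same.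

Where does the step lead? The step has a reaction energy of -45.9 kcal/mol at ωB97M-V/def2-TZVP//B3LYP-D3(BJ)/def2-SVP in the gas phase, in electronic energy, between the separate, relaxed molecules of the two sides.

The blind forecast of -38.0 kcal/mol for the reaction energy in electronic energy between the separate, relaxed molecules of the two sides at ωB97M-V/def2-TZVP//B3LYP-D3(BJ)/def2-SVP in the gas phase proved 7.9 kcal/mol too high.

The path has a reaction energy of -32.7 kcal/mol at ωB97M-V/def2-TZVP//B3LYP-D3(BJ)/def2-SVP in the gas phase, in electronic energy, between the minima at the two ends of the path. The geometry's own level has a reaction energy of -30.2 kcal/mol at B3LYP-D3(BJ)/def2-SVP in the gas phase, in electronic energy, between the minima at the two ends of the path.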